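Bonds to make and break in `CO[B:2](OC)[CH2:7][CH:6]=[CH2:3].[CH2:8]=[O:9]>>CO[B:2](OC)[O:9][CH2:8][CH2:3][CH:6]=[CH2:7]`: C3-C8 and B2-O9 are the two that form, and C7-B2 is the one that breaks.

The step drawn here, read from left to right, is an allylboration of an aldehyde.

Left side first. `[CH2:3]=[CH:6][CH2:7][B:2](OC)OC` is dimethyl allylboronate: B2 carries two methoxy groups and the allyl chain, which it holds through C7. C7 is a methylene, C6 is the middle chain carbon with one hydrogen on it, and C3 is the methylene end, double-bonded to C6. The other molecule on this side, `[CH2:8]=[O:9]`, is formaldehyde, with two hydrogens on C8 and O9 double-bonded to C8. On the right stands a single molecule, `[CH2:7]=[CH:6][CH2:3][CH2:8][O:9][B:2](OC)OC`, a borate ester with three oxygens on B2: the two methoxy oxygens and O9. O9 carries a four-carbon chain that runs C8, C3, C6, C7. The new C3-C8 bond ties the methylene end of the allyl chain to the carbonyl carbon of formaldehyde, and B2 passes from C7 to O9. O9-C8 drops to a single bond and C3-C6 drops to a single bond. C6-C7 rises to a double bond, which makes C7 the terminal methylene of an alkene.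

The energies are electronic, in the gas phase; a reaction energy is the difference between the separate, relaxed molecules of the two sides; both levels are run on one set of geometries, from B3LYP-D3(BJ)/def2-SVP.

This step's reaction energy reads -51.3 kcal/mol at B3LYP-D3(BJ)/def2-SVP and -46.2 kcal/mol at B3LYP-D3(BJ)/def2-TZVP; that is a shift of +5.1 kcal/mol.

In this class, with 98 steps counted, the shift has its median at +6.1 kcal/mol; +5.1 kcal/mol to +6.9 kcal/mol holds eight of ten; this step, one of those counted, lies at the lower end of that span.

For a further step in this class, add 6.1 kcal/mol to the value at B3LYP-D3(BJ)/def2-SVP, and the result estimates that step's reaction energy at B3LYP-D3(BJ)/def2-TZVP; 1.0 kcal/mol is the margin, as far as that span reaches from the median; the margin is on the shift between the two levels alone, not on how accurate either level is.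

This step by the rule: -51.3 kcal/mol plus 6.1 kcal/mol comes to -45.2 kcal/mol; the calculation at B3LYP-D3(BJ)/def2-TZVP has -46.2 kcal/mol, a gap of 1.0 kcal/mol, inside the margin.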